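`C[O:4][C:3]1(O)NO[C:2](=O)[O:6]1`

Notes to self on the ring of four reacting atoms at the saddle point, C2, O4, C3 and O6, in this step: `C[O:4][C:3]1(O)NO[C:2](=O)[O:6]1>>C[O:4][C:2](=O)ON[C:3](O)=[O:6]`. Sorted by what happens to the bonds, this step stands with steps that start from one molecule, from two public data sets, recomputed at one level, in which likewise a carbon-oxygen bond forms, two carbon-oxygen bonds break and a carbon-oxygen single bond becomes a double bond. For the class it counts which bonds change and which of them share an atom, nothing else in the molecule; no member has more than 10 non-hydrogen atoms.

The reactant `C[O:4][C:3]1(O)NO[C:2](=O)[O:6]1` is one neutral molecule with a five-membered ring. Going round it: C3, the ring nitrogen with its one hydrogen, an unlabelled ring oxygen, C2, O6, and back to C3. C3 is a saturated carbon, and beyond its two ring bonds it carries a hydroxyl group and O4, the oxygen of a methoxy group. C2 is a carbonyl carbon, with a double bond to its own exocyclic oxygen and single bonds to the unlabelled ring oxygen and to O6. O6 is the ring oxygen that bridges C2 and C3.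

Four bonds are in play. C2-O4 forms. C2-O6 breaks, and with that the ring opens. C3-O4 breaks. C3-O6 rises to a double bond.

The product `C[O:4][C:2](=O)ON[C:3](=[O:6])O` is an open chain. C2 now bears the methoxy group, and C3 now bears O6 as a carbonyl oxygen next to its hydroxyl group.

In this class one molecule passes through the saddle point; level, geometries and harmonic frequencies: B3LYP-D3(BJ)/def2-SVP; an ideal gas, 298.15 K, 1 atm; barriers count from the minimum at the reactant end of the path. To reach a free energy of activation the electronic barrier is corrected for zero-point energy, for thermal enthalpy and, through minus the temperature times its change, for entropy. A correction of -1.8 kcal/mol leads from this step's barrier of 55.1 kcal/mol in electronic energy to 53.3 kcal/mol in free energy. Four in five of 110 counted steps of the class show a correction from -3.4 kcal/mol to -0.9 kcal/mol, median -2.1 kcal/mol; this step's correction lies inside that range. With only the electronic barrier of a further step in hand: take off 2.1 kcal/mol, keep 1.3 kcal/mol as margin; at least four of five counted steps lay inside. Here: 53.0 kcal/mol with the median correction, 53.3 kcal/mol by the calculation: 0.3 kcal/mol apart, inside the margin.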